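Notes to self on the formyl transfer `C=[CH:2]C.N[N:6](N)[CH:4]=O>>C=[C:2](C)[CH:4]=O.N[NH:6]N`. Start with what is drawn. The alkene partner `C=[CH:2]C` has C2 as its inner vinylic carbon: C2 carries a methyl group, the hydrogen H2, and the double bond to the terminal methylene end. The other partner `N[N:6](N)[CH:4]=O` has the formyl carbon C4 attached to N6. C4 also carries the carbonyl oxygen and its own hydrogen. N6 carries two amino groups. The products are `C=[C:2](C)[CH:4]=O`, with the formyl group now on C2, and `N[NH:6]N`, with the former H2 now on N6.

Bookkeeping of the bonds: C2-C4 forms and H2-N6 forms, while C2-H2 breaks and N6-C4 breaks. The four reacting atoms C2, H2, N6 and C4 make a ring of four atoms at the transition state.

What would one expect from the structures alone? The forecaster reasoned that both breaking bonds are strong, the vinylic bond to hydrogen being stiff and the formyl-nitrogen bond being reinforced by delocalisation of the nitrogen lone pair into the carbonyl group. The forecaster judged the alkene a weak nucleophile and the formyl carbon a weak electrophile, and it thought that the methyl group and the amino groups would not help much. The barrier should therefore be very high for a four-centre exchange. On the sequence, the forecaster pictured the alkene carbon attacking the formyl carbon to begin with, so that C2-C4 would change before H2-N6. The nitrogen was expected to take the hydrogen only afterwards, as its bond to the formyl carbon lets go. The forecaster concluded that the path would run in two stages through one transition state. The forecaster also reasoned that the strong bonds would stay until the new carbon-carbon bond is in place, so the transition state should be late.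

Now the calculation. Conventions, said once: barriers are counted from the complex of the two partners; unless something else is named they are given in electronic energy, in the gas phase, at B3LYP-D3(BJ)/def2-SVP. Also, by bond order is meant the Wiberg bond order in the IAO basis, by charge the IAO charge.

Walk the path from the reactant end and look at where the four ring atoms stand relative to each other: at 1% of the stretch of the path in which the bonds change the electronic energy at B3LYP-D3(BJ)/def2-SVP in the gas phase is 18.2 kcal/mol above the complex of the two partners, with C2-C4 at 2.53 Å (bond order 0.03), H2-N6 at 1.93 Å (0.02), C2-H2 at 1.08 Å (0.90), N6-C4 at 1.40 Å (1.10).

Next thing to look up is the top of the path. At the saddle point the calculation finds a barrier in electronic energy above the complex of the two partners at B3LYP-D3(BJ)/def2-SVP in the gas phase that comes to 71.2 kcal/mol. A single-point refinement on the same geometry yields a barrier in electronic energy above the complex of the two partners at ωB97M-V/def2-TZVP//B3LYP-D3(BJ)/def2-SVP in the gas phase that comes to 73.9 kcal/mol. On the height: the blind forecast of 58.0 kcal/mol for the barrier in electronic energy above the complex of the two partners at B3LYP-D3(BJ)/def2-SVP in the gas phase was 13.2 kcal/mol too low.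

Where on the path is that top? The transition state lies at 41% of the stretch of the path in which the bonds change. The blind forecast that the transition state would be late does not hold: judged by how far the bond changes have come, the transition state is central.

Do the four bonds change one after the other? For the carbon-carbon bond, C2-C4 reaches half of its change at 44% of the stretch of the path in which the bonds change, and for the nitrogen-hydrogen bond, H2-N6 reaches half of its change at 42% of that stretch. As for the sequence of these two, the blind forecast that C2-C4 would change before H2-N6 along the path stays open: the calculation does not settle it. Regarding the number of stages, the forecast that the path would run in two stages does not hold: the path has a single stage.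

Finally the product side, where the thing to check is what remains between N6 and C4 and between C2 and H2: at 76% of the stretch of the path in which the bonds change the electronic energy at B3LYP-D3(BJ)/def2-SVP in the gas phase is 28.9 kcal/mol above the complex of the two partners, with C2-C4 at 1.59 Å (bond order 0.93), H2-N6 at 1.02 Å (0.88), C2-H2 at 2.29 Å (0.01), N6-C4 at 1.84 Å (0.44).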